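A: The ring of atoms in which the bonds change comes from this reaction: `N#CC/[CH:1]=[CH:3]\[CH2:7][O:9][C:2](C(F)(F)F)=[NH:8]>>N#CC[C@H:1]([CH:3]=[CH2:7])[NH:8][C:2](C(F)(F)F)=[O:9]`. At the saddle point the reacting atoms N8, C2, O9, C7, C3 and C1 form a ring of six atoms, a chair.

B: Which bonds change around that ring?

A: N8-C1 forms and O9-C7 breaks. C2-O9 rises to a double bond and N8-C2 drops to a single bond. On the carbon side, C7-C3 rises to a double bond and C3-C1 drops to a single bond. C1 carries the cyanomethyl group, C2 carries the trifluoromethyl group, and C7 ends as a methylene end. The step drawn here, read from left to right, is a [3,3]-sigmatropic rearrangement of an allylic imidate to an amide (the Overman type).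

B: Where do the structures come from?

A: The saddle point and the minima on both sides were optimised at B3LYP-D3(BJ)/def2-SVP in the gas phase. Each further level is a single point on those structures.

B: That leaves two open questions. What does each further level do to the barrier, and how high is the barrier at each one?

A: The convention comes before any number: unless something else is named, an energy here is an electronic energy at B3LYP-D3(BJ)/def2-SVP in the gas phase and a barrier is counted from the reactant at its lowest located minimum. Take the levels one functional after another. Going from B3LYP-D3(BJ)/def2-SVP to M06-2X/def2-TZVP//B3LYP-D3(BJ)/def2-SVP, in electronic energy in the gas phase, raises the barrier, counted from the reactant at its lowest located minimum, by 7.0 kcal/mol.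

B: And ωB97X-D/def2-SVP?

A: Going from B3LYP-D3(BJ)/def2-SVP to ωB97X-D/def2-SVP//B3LYP-D3(BJ)/def2-SVP, in electronic energy in the gas phase, raises the barrier, counted from the reactant at its lowest located minimum, by 6.8 kcal/mol.

B: What happens when the basis set changes, with ωB97X-D/6-311+G(d,p)?

A: Going from B3LYP-D3(BJ)/def2-SVP to ωB97X-D/6-311+G(d,p)//B3LYP-D3(BJ)/def2-SVP, in electronic energy in the gas phase, raises the barrier, counted from the reactant at its lowest located minimum, by 4.7 kcal/mol.

B: Now the barriers themselves, in the same order, starting from the level of the optimisation.

A: The rearrangement carries a 35.5 kcal/mol barrier in electronic energy above the reactant at its lowest located minimum at B3LYP-D3(BJ)/def2-SVP in the gas phase. The next entry is a 42.5 kcal/mol barrier in electronic energy above the reactant at its lowest located minimum at M06-2X/def2-TZVP//B3LYP-D3(BJ)/def2-SVP in the gas phase. After that stands a 42.3 kcal/mol barrier in electronic energy above the reactant at its lowest located minimum at ωB97X-D/def2-SVP//B3LYP-D3(BJ)/def2-SVP in the gas phase. The last entry is a 40.2 kcal/mol barrier in electronic energy above the reactant at its lowest located minimum at ωB97X-D/6-311+G(d,p)//B3LYP-D3(BJ)/def2-SVP in the gas phase.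

B: What energy separates the two ends of the step, taking the levels in that order again?

A: The calculation opens with a reaction energy of -18.2 kcal/mol in electronic energy between the reactant and the product, each at its lowest located minimum at B3LYP-D3(BJ)/def2-SVP in the gas phase. Next comes a reaction energy of -16.2 kcal/mol in electronic energy between the reactant and the product, each at its lowest located minimum at M06-2X/def2-TZVP//B3LYP-D3(BJ)/def2-SVP in the gas phase. The third entry is a reaction energy of -19.5 kcal/mol in electronic energy between the reactant and the product, each at its lowest located minimum at ωB97X-D/def2-SVP//B3LYP-D3(BJ)/def2-SVP in the gas phase. The series closes with a reaction energy of -19.4 kcal/mol in electronic energy between the reactant and the product, each at its lowest located minimum at ωB97X-D/6-311+G(d,p)//B3LYP-D3(BJ)/def2-SVP in the gas phase.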